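We begin at the reactant end of the path, before any bond has started to change, with the whole step as drawn: `O=[N+]([O-])[C:2]#[C:1][CH2:3][O:9][CH:8]=[CH2:6]>>O=[N+]([O-])[C:2]([CH2:6][CH:8]=[O:9])=[C:1]=[CH2:3]`.

The step drawn here, read from left to right, is a propargyl Claisen-type [3,3]-sigmatropic rearrangement to an allene.

What is the molecule at this end? It is `[CH2:6]=[CH:8][O:9][CH2:3][C:1]#[C:2][N+](=O)[O-]`, an open chain with no ring as drawn. Read along the chain, a nitro group stands on C2 through its nitrogen, and C2 is joined by a triple bond to C1. C1 carries no hydrogen and is joined by a single bond to C3, a methylene carbon. C3 is bound to the ether oxygen O9, and O9 to C8. C8 carries one hydrogen and is joined by a double bond to C6, a methylene end.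

What stands at the other end of the step? The product `[CH2:3]=[C:1]=[C:2]([CH2:6][CH:8]=[O:9])[N+](=O)[O-]` is again an open chain. C2 still carries the nitro group and is joined by a double bond to C1, and C1 by a double bond to C3, now a methylene end. These three carbons are the allene. C2 also carries C6, a methylene carbon between C2 and C8. C8 keeps its one hydrogen and is joined by a double bond to O9, an aldehyde group.

Which bonds form and which break? One of each. The new bond C6-C2 forms, joining the methylene end of the reactant to the carbon that bears the nitro group. The bond O9-C3 breaks, and the oxygen leaves the carbon of the propargyl part.

What becomes of the bonds between them? C8-O9 rises to a double bond. C3-C1 rises to a double bond. C6-C8 drops to a single bond. C1-C2, a triple bond in the reactant, is a double bond in the product.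

Which atoms take part? On each side of O9-C3 lies a chain of three atoms: C3, C1 and C2 on one side, O9, C8 and C6 on the other. At the saddle point these reacting atoms form a ring of six atoms. The nitro group stands on C2, one of the two atoms of the new bond, while C6 bears two hydrogens.

A bond's progress is the share made of its change in Wiberg bond order from end to end of the path; the energies, electronic, in the gas phase, at B3LYP-D3(BJ)/def2-SVP, count from the minimum at the reactant end of the path. This step's barrier is 20.7 kcal/mol and its reaction energy -37.4 kcal/mol. At the saddle point C6-C2 measures 2.11 Å (bond order 0.35) and O9-C3 measures 1.49 Å (bond order 0.84).

On the mean the two forming and breaking bonds have come 24% of their way at the saddle point; the 120 steps of its class computed alike show a median of 38%, eight of ten between 32% and 41%: this step lies under the lower end of that span. These steps split at their median reaction energy, -24.9 kcal/mol: the more downhill half has its saddle points at a median of 37%, the other half at 40%: in this class the bonds have come less far at the saddle points of the more downhill steps; this step is of the more downhill half. Three classes computed alike, in the order of their median reaction energies, each with that median and with the median of how far the bonds have come at its saddle points: 166 steps of the kind a 1,3-dipolar cycloaddition of a nitrile ylide to an alkene: -61.9 kcal/mol, 23%; this step's own class, 120 steps: -24.9 kcal/mol, 38%; 158 steps of the kind a loss of carbon monoxide from a furan-2,3-dione to an alpha-oxoketene: +18.8 kcal/mol, 69%. At the more reliable ωB97M-V/def2-TZVP the median reaction energy for the 1,3-dipolar cycloaddition of a nitrile ylide to an alkene would be about -70 kcal/mol in place of -61.9 kcal/mol.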